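Exam question: for the step `O=[S:2]1CCC1.N#Cc1cccc([C:3](=[O:9])[O:8][OH:7])c1>>O=[S:2]1(=[O:7])CCC1.N#Cc1cccc([C:3]([OH:9])=[O:8])c1`, name the bonds that change and follow them from the reactant end to the product end of the path.

Two bonds have to form, S2-O7 and H7-O9, and two have to break, O7-H7 and O7-O8. On the acid side, O8-C3 rises to a double bond and C3-O9 drops to a single bond. The sulfoxide `O=[S:2]1CCC1` is a four-membered ring of one sulfur atom and three carbon atoms, with one oxygen on the sulfur. The peracid `N#Cc1cccc([C:3](=[O:9])[O:8][OH:7])c1` bears a cyano group on its benzene ring, and the reacting group stands on the same ring. In that group C3 is double-bonded to O9 and single-bonded to O8, O8 is joined to O7, and O7 carries H7. S2 takes up O7 to give the sulfone `O=[S:2]1(=[O:7])CCC1`, and H7 ends on O9 in the acid `N#Cc1cccc([C:3](=[O:8])[OH:9])c1`, where O8 is the double-bonded oxygen of C3.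

As drawn, from left to right, this step is an oxidation of a sulfoxide to a sulfone by a peracid. The barrier is computed for the neutral sulfoxide and the neutral peracid in the gas phase, so it gives no rate, and this step alone does not show how a sulfoxide compares with its sulfide.

From here on, energies are given in electronic energy at B3LYP-D3(BJ)/def2-SVP in the gas phase and a barrier is counted from the complex of the two partners, unless something else is named. Likewise, bond orders are Wiberg bond orders in the IAO basis and charges are IAO charges.

Look at S2 and O7, and at O7-O8, the bond that joins the two peroxy oxygens. 26% into the stretch of the path in which the bonds change, the electronic energy at B3LYP-D3(BJ)/def2-SVP in the gas phase stands at 11.1 kcal/mol above the complex of the two partners; S2-O7 is 2.23 Å long (bond order 0.23), H7-O9 is 1.72 Å long (0.11), O7-H7 is 1.00 Å long (0.74), O7-O8 is 1.67 Å long (0.67).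

Where does the transition state lie? The transition state comes at 38% of the stretch of the path in which the bonds change. The calculation gives a 12.0 kcal/mol barrier at B3LYP-D3(BJ)/def2-SVP in the gas phase, in electronic energy, above the complex of the two partners. Beside it stands a 20.2 kcal/mol barrier at ωB97M-V/def2-TZVP//B3LYP-D3(BJ)/def2-SVP in the gas phase, in electronic energy, above the complex of the two partners.

How far have S2-O7, H7-O9, O7-H7 and O7-O8 come at the transition state? Early or late is judged here by the bond orders: on average the four forming and breaking bonds have come 23% of their way at the transition state (early under 40%, late over 60%), which makes it early; the place on the way, in per cent of the stretch, is a second measure. Which of the two bonds at O7 is further along there, O7-O8 or O7-H7? At the transition state, O7-O8 is further along than O7-H7. And how does O7-O8 stand against the new bond S2-O7? At the transition state, S2-O7 is less advanced than O7-O8.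

The bonds to read next are O7-H7 and H7-O9, which share H7, with S2-O7 and O7-O8 beside them. 73% into the stretch of the path in which the bonds change, the electronic energy at B3LYP-D3(BJ)/def2-SVP in the gas phase stands at 2.7 kcal/mol above the complex of the two partners; S2-O7 is 1.79 Å long (bond order 0.70), H7-O9 is 1.59 Å long (0.22), O7-H7 is 1.07 Å long (0.63), O7-O8 is 2.14 Å long (0.15). At 73% of that stretch the path is not yet at its end: the energy there lies 66.8 kcal/mol above the minimum at the product end of the path. The computed step has a -64.1 kcal/mol reaction energy at B3LYP-D3(BJ)/def2-SVP in the gas phase, in electronic energy, between the minima at the two ends of the path.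

Do the bonds change together or one after the other? Along the path S2-O7 lags behind O7-O8, and along the path H7-O9 lags behind S2-O7. Along the path H7-O9 and O7-H7 change together. In figures, O7-O8 reaches half of its change at 40% of the stretch of the path in which the bonds change, and S2-O7 reaches half of its change at 60% of that stretch. For H7 itself, H7-O9 reaches half of its change at 88% of that stretch, and O7-H7 reaches half of its change at 89% of that stretch. The path runs in one stage. The def2-SVP basis is too small for the bonds of oxidised sulfur. This step's reaction energy is better taken from ωB97M-V/def2-TZVP, which on the same geometries gives -79.6 kcal/mol.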